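Let us start with what stands on the board. The reactant `CS[C@H:2]([CH2:9][CH:5]=[CH2:3])[CH:7]=[CH2:1]` has a methylthio group on C2, and C2 also bears a vinyl group, C7 with its methylene end C1, and an allyl group that runs from C9 through C5 to the methylene end C3. So C2 is the carbon where both arms meet, and the sulfur sits directly on a reacting atom.

Now we trace what must happen to reach `CS/[CH:2]=[CH:7]\[CH2:1][CH2:3][CH:5]=[CH2:9]`. C3-C1 forms between the two methylene ends. C9-C2 breaks. C2-C7 rises to a double bond, and C7-C1 drops to a single bond. On the allyl side, C5-C9 rises to a double bond, and C3-C5 drops to a single bond. In the product the methylthio group stands on a double-bonded carbon, and C9 has become a terminal methylene end. At the saddle point the reacting atoms form a ring of six atoms, and its shape is a boat.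

What does this rearrangement cost, and what does it give back? Before we write any energy, our convention: the level is B3LYP-D3(BJ)/def2-SVP in the gas phase and the energies are given in electronic energy, unless something else is named; a barrier is counted from the reactant at its lowest located minimum. For the climb to the boat saddle point, the calculation gives a barrier in electronic energy above the reactant at its lowest located minimum at B3LYP-D3(BJ)/def2-SVP in the gas phase that comes to 40.0 kcal/mol. Across the step we find a reaction energy of -1.8 kcal/mol in electronic energy between the separate, relaxed molecules of the two sides at B3LYP-D3(BJ)/def2-SVP in the gas phase.

How far does the number on the board depend on the level we name beside it? We keep the optimised structures and take the other two levels in turn, beginning with the one that has the shorter basis set name. The single points there yield a barrier in electronic energy above the reactant at its lowest located minimum at M06-2X/6-31G(d)//B3LYP-D3(BJ)/def2-SVP in the gas phase that comes to 47.0 kcal/mol. Set against the geometry's own level, going from B3LYP-D3(BJ)/def2-SVP to M06-2X/6-31G(d)//B3LYP-D3(BJ)/def2-SVP, in electronic energy in the gas phase, raises the barrier, counted from the reactant at its lowest located minimum, by 6.9 kcal/mol. The two sides are separated by a reaction energy of -0.8 kcal/mol in electronic energy between the separate, relaxed molecules of the two sides at M06-2X/6-31G(d)//B3LYP-D3(BJ)/def2-SVP in the gas phase.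

Then the remaining level, for which we write down a barrier in electronic energy above the reactant at its lowest located minimum at M06-2X/6-311+G(d,p)//B3LYP-D3(BJ)/def2-SVP in the gas phase that comes to 45.9 kcal/mol. Again against the geometry's own level, going from B3LYP-D3(BJ)/def2-SVP to M06-2X/6-311+G(d,p)//B3LYP-D3(BJ)/def2-SVP, in electronic energy in the gas phase, raises the barrier, counted from the reactant at its lowest located minimum, by 5.9 kcal/mol. For the step as a whole we note a reaction energy of -0.2 kcal/mol in electronic energy between the separate, relaxed molecules of the two sides at M06-2X/6-311+G(d,p)//B3LYP-D3(BJ)/def2-SVP in the gas phase.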